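In `CO/[CH:4]=[CH:1]\[CH:7]=[CH2:8].N#C[C:2]#[CH:6]>>CO[C@@H:4]1[CH:1]=[CH:7][CH2:8][CH:6]=[C:2]1C#N`, a methoxy group sits on C4, at one end of the diene, and a cyano group sits on C2, at one end of the alkyne. The other two reacting ends bear no such group: C8 is a methylene end and C6 carries a single hydrogen.

As drawn, from left to right, this step is a Diels-Alder reaction with an alkyne as the dienophile.

What is each molecule? The left side holds two. The diene `[CH2:8]=[CH:7]/[CH:1]=[CH:4]\OC` is a butadiene chain, C4, C1, C7, C8, with double bonds at C4-C1 and C7-C8 and the methoxy group on a terminal carbon. The alkyne `[CH:6]#[C:2]C#N` is a nitrile whose triple bond C6-C2 ends in a hydrogen on C6. The right side holds one molecule, `CO[C@@H]1C=CCC=C1C#N`, a cyclohexadiene with a ring of six carbons.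

Which bonds are new? C8-C6 forms and C4-C2 forms, and these two new bonds close the ring.

What becomes of the multiple bonds? C4-C1 drops to a single bond, and so does C7-C8. C1-C7 rises to a double bond. C6-C2, triple on the left, is a double bond on the right.

Where do the two groups end up? C4-C2 joins the carbon with the methoxy group to the carbon with the cyano group, so the two groups stand on neighbouring ring atoms. C4 is a stereocentre in the product, drawn as one configuration.

Each reaction energy is the difference between the separate, relaxed molecules of the two sides: what the product side has, less what the reactant side has; in this class two molecules become one; a single level serves throughout, B3LYP-D3(BJ)/def2-SVP in the gas phase, for geometries and harmonic frequencies too.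

This step's reaction energy: -62.0 kcal/mol in electronic energy, -57.0 kcal/mol with zero-point energy; the correction is +5.0 kcal/mol.

Zero-point energy is what vibrations hold even at absolute zero; two molecules end as one, so free motion has turned into further vibrations, and the product side holds more zero-point energy.

Leaving the class aside and counting all 22,029 computed steps in which two molecules become one, none larger than 28 non-hydrogen atoms, around a median of +4.5 kcal/mol, four in five of the corrections lie from +3.4 kcal/mol to +5.6 kcal/mol; so a step of no known class is estimated by its electronic reaction energy plus 4.5 kcal/mol, with 1.1 kcal/mol as the margin. That count is mostly of cycloadditions, though, and a whole class of any kind can lie outside its margin.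

In this one class 121 steps are counted: median correction +4.5 kcal/mol, four fifths of them between +3.7 kcal/mol and +5.2 kcal/mol; the step told here stands inside that range.

The class's rule gives a further step's reaction energy with zero-point energy as its electronic reaction energy plus 4.5 kcal/mol, give or take 0.8 kcal/mol, that range's farthest reach from its median; neither margin says how accurate a reaction energy is at this level: each measures the spread of the correction.

Here the rule by the count of molecules yields -57.5 kcal/mol and the calculation -57.0 kcal/mol: a gap of 0.5 kcal/mol, inside that rule's margin of 1.1 kcal/mol.

With the class's median instead, -62.0 kcal/mol plus 4.5 kcal/mol makes -57.5 kcal/mol, 0.5 kcal/mol away from the computed -57.0 kcal/mol, inside the class's margin of 0.8 kcal/mol; on this step neither rule is the closer.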